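`c1c(Cl)c(c(F)cc1)CN(C)S(=O)(=O)N1Cc2ccc(cc2CC1)N1[C@@H]([CH2:5][N:3]([CH2:1]C1)[C:2]([CH3:6])=[O:4])C`

I start at the acetyl group on N3, a nitrogen of the piperazine ring. Here is the whole molecule.

`c1c(Cl)c(c(F)cc1)CN(C)S(=O)(=O)N1Cc2ccc(cc2CC1)N1[C@@H]([CH2:5][N:3]([CH2:1]C1)[C:2]([CH3:6])=[O:4])C`

The moving part is C2-N3, the link between the carbonyl carbon C2 and the ring nitrogen. The motion is a turn about the bond from carbon to nitrogen in a tertiary amide. I name the neighbours before going on: C1 and C5 are the ring carbons on N3, O4 is the carbonyl oxygen, and C6 is the acetyl methyl. The neural network potential OrbMol v2 provided the energies and coordinates. Here is the forecast, made from the drawing alone.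

The forecaster saw an ordinary acetamide on a piperazine nitrogen, with N3 donating its lone pair into the carbonyl and giving C2-N3 partial double character. Turning the acetyl group had to break that conjugation, and at the transition state the forecaster pictured the acetyl plane standing roughly perpendicular to the local ring plane, with N3 pyramidalized and its lone pair out of overlap with the carbonyl system. The gas phase took away the stabilization that polar surroundings give a planar amide, which pointed to a barrier a little below the usual condensed-phase figures. Strain between the methyl C6 and the ring carbon on its side, relieved on twisting, was counted as a further slight reduction. C1 and C5 looked nearly equivalent, and the methyl on the ring carbon beside C5 sat a bond removed from the amide, so it was allowed only a faint bias between the start and end energies. The aryl group on the far nitrogen and the sulfamide tail seemed too remote to matter, apart from weak inductive withdrawal that made N3 marginally less basic. The axis was pictured stretching toward a single bond to a pyramidal nitrogen.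

Now I turn to the calculation. Gas-phase electronic energy is meant, counted from the starting form. The end lies at 0.0 kcal/mol against the start, which counts as level. The path between the minima climbs over an 18.7 kcal/mol barrier. The path began from one starting conformer. The forecast of 16.0 kcal/mol for the barrier turned out 2.7 kcal/mol too low. I pause on where these energies come from. The potential was built to copy ωB97M-V/def2-TZVPD.

Next I follow the ring carbons against the oxygen. In the first minimum the dihedral angle O4-C2-N3-C1 is about 0°, at the transition state 65°, in the second minimum about 175°. The dihedral angle O4-C2-N3-C5 reads -66° at the transition state, against about -175° in the first minimum and about 5° in the second minimum. C1 and C5 trade places: C1 is on the side of O4 in the first minimum, C5 in the second minimum. At the saddle point C1 and C5 straddle the carbonyl plane and lean toward O4.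

I turn to lengths. At the saddle point C2-N3 measures 1.44 Å; it is 1.36 Å in the first minimum and 1.36 Å in the second minimum. The forecast of 1.45 Å for the axis at the saddle point lay 0.01 Å too long. I count angles next. The total of the bond angles around N3 is 360° in the first minimum, about 340° at the saddle point and 360° in the second minimum. Then I read the remaining acetyl bonds. C2-O4 is 1.22 Å in the first minimum, 1.20 Å at the saddle and 1.22 Å in the second minimum. In the first minimum C2-C6 is 1.51 Å, at the transition state 1.50 Å, in the second minimum 1.51 Å. My last note concerns the route. Only one of the two ways over the top was calculated.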